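`C[CH:1]=[C:4]=O.Fc1cc(F)cc([CH:2]=[O:3])c1>>C[C@H:1]1[C:4](=O)[O:3][C@H:2]1c1cc(F)cc(F)c1`

`C[CH:1]=[C:4]=O.C1COC([CH:2]=[O:3])O1>>C[C@@H:1]1[C:4](=O)[O:3][C@@H:2]1C1OCCO1`

The pair shown is made of two reactions of a single class: from left to right as drawn, a [2+2] cycloaddition of a ketene with a carbonyl compound to a beta-lactone each time.

The 3,5-difluorophenyl member and the 1,3-dioxolan-2-yl member start from the same ketene, in which C1 carries a methyl group and a double bond to C4, and C4 bears a terminal oxygen. Each left-hand side also holds an aldehyde, whose carbon C2 is double-bonded to O3 and carries one hydrogen. Each right-hand side is a single molecule with a four-membered ring of C1, C4, O3 and C2, and the oxygen on C4 stands outside that ring as a carbonyl oxygen. The right-hand side has two bonds that the left-hand side has not: C1-C2 and C4-O3 are new. No pair of bonded atoms comes apart: C1-C4 drops to a single bond, and C2-O3 drops to a single bond. C1 and C2 are drawn as stereocentres on the right-hand side. The one group that is changed sits directly on C2, an atom whose bonds change, on both sides of each reaction. In the 3,5-difluorophenyl member it is a benzene ring bonded to C2 through one ring carbon, with its two fluorine atoms further off, meta to that link. In the 1,3-dioxolan-2-yl member it is a saturated five-membered ring bonded to C2 through the carbon between its two ring oxygens, which stand next to that carbon.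

Lower means further towards the negative; at 1.0 kcal/mol or less apart, two reaction energies are too close to call; either member's reaction energy is a difference between the separate, relaxed molecules of the two sides: right-hand side less left-hand side; at neither level is a structure relaxed again: reactants and products stand as optimised at B3LYP-D3(BJ)/def2-SVP; the reaction energies compared are electronic ones, for the gas phase.

The 3,5-difluorophenyl member's reaction energy at B3LYP/def2-SVP amounts to -24.5 kcal/mol, the 1,3-dioxolan-2-yl member's to -33.1 kcal/mol; the two differ by 8.6 kcal/mol, with the 1,3-dioxolan-2-yl member the lower.

Taken at B3LYP-D3(BJ)/def2-SVP, the reaction energy is -30.7 kcal/mol in the 3,5-difluorophenyl member's case and -39.3 kcal/mol in the 1,3-dioxolan-2-yl member's: a difference of 8.6 kcal/mol, and the 1,3-dioxolan-2-yl member lies lower.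

Run the 1,3-dioxolan-2-yl member's reaction forwards and the 3,5-difluorophenyl member's backwards, on paper: the energy of that exchange is the 1,3-dioxolan-2-yl member's reaction energy less the 3,5-difluorophenyl member's.

As the level changes, the 3,5-difluorophenyl member's reaction energy shifts by -6.2 kcal/mol, the 1,3-dioxolan-2-yl member's by -6.2 kcal/mol: the difference stays at -8.6 kcal/mol, the same to the tenth.

The count for this class covers 461 pairs built from 357 reactions: 0.9 kcal/mol is the median size of a difference's change, 5.4 kcal/mol that of a reaction energy's shift; in eight pairs out of ten the change is 1.5 kcal/mol or less; a lower member is named at B3LYP/def2-SVP in 396 pairs; at B3LYP-D3(BJ)/def2-SVP that member stays lower in 379, gives way in none, and the call is too close in 17; this pair is part of that count.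

For a pair of the class that was not counted, the difference at B3LYP/def2-SVP serves as the estimate at B3LYP-D3(BJ)/def2-SVP, to within 1.5 kcal/mol eight times out of ten; the ranking is kept in 379 of 396 ranked pairs; one reaction energy alone shifts by 5.4 kcal/mol in the median, at least double the 0.9 kcal/mol of a difference; what is measured is the change of level, not the error of either level.

In this pair the difference is the same to the tenth at both settings, within the rule's 1.5 kcal/mol; the ranking is the same both times: the 1,3-dioxolan-2-yl member lies lower at B3LYP/def2-SVP and at B3LYP-D3(BJ)/def2-SVP.

How often such an estimate holds was counted on some computed cases of the class; for further cases it may hold less often.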